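Which bonds must be made and broken in `Br[C:8]#[N+:5][O-:4].CC(C)N(C)[C:3]#[N:6]>>CC(C)N(C)[c:3]1[o:4][n:5][c:8](Br)[n:6]1`, and what barrier does this step have?

As drawn, from left to right, this step is a 1,3-dipolar cycloaddition of a nitrile oxide to a cyano group.

C8-N6 and O4-C3 have to be made, while C8-N5 and N6-C3 are triple bonds in the reactants and double bonds in the product. In the nitrile oxide, C8 carries the bromine and is triple-bonded to N5, which has a formal positive charge and is joined to O4, the atom with the formal negative charge. In the other reactant, C3 is triple-bonded to the terminal N6 and attached to an amine nitrogen that carries a methyl and an isopropyl group. C8 and O4 are the two ends of the three-atom unit, and each meets one atom of the cyano group: C8 meets N6, O4 meets C3. The product is a neutral five-membered oxadiazole ring, in which O4 now bears C3 as well as N5, and C8 now bears N6 as well as N5 and the bromine.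

Electronic energies in the gas phase, barriers from the separated molecules; both levels on geometries from B3LYP-D3(BJ)/def2-SVP.

Between B3LYP-D3(BJ)/def2-SVP and B3LYP-D3(BJ)/def2-TZVP this step's barrier moves by +2.2 kcal/mol: from 7.0 kcal/mol to 9.2 kcal/mol.

The median move among 67 steps of its class computed alike is +2.6 kcal/mol; eight of ten moves range from +1.9 kcal/mol to +3.4 kcal/mol: this step lies inside that span.

Take the barrier at B3LYP-D3(BJ)/def2-SVP of a next step computed alike and add the median of its class; the barrier at B3LYP-D3(BJ)/def2-TZVP should lie within 0.8 kcal/mol of that: no fewer than eight of ten counted steps lay within the allowance.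

If nothing is added, this step's barrier at B3LYP-D3(BJ)/def2-SVP is 2.2 kcal/mol off the one at B3LYP-D3(BJ)/def2-TZVP; once the median is added the distance is 0.4 kcal/mol (the sum: 9.6 kcal/mol): within the allowance.

This step belongs to the 67 steps counted.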